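Question: what barriers do the chair and boat paths of the rearrangement of `C=COC/C=C/OCC` show, and how do their two transition states compare?

Start with the structure as drawn. In `CCO/[CH:5]=[CH:8]/[CH2:9][O:1][CH:6]=[CH2:3]` an ethoxy group sits on C5, and C5 is doubly bonded to C8, with the double bond drawn trans. C8 is joined to the methylene carbon C9, which carries O1. O1 in turn bears a vinyl group, with C6 next to the oxygen and C3 as its methylene end. The two ends of this chain are C3 and C5: C3 carries no substituent, and C5 carries the ethoxy group.

The reaction is `CCO/[CH:5]=[CH:8]/[CH2:9][O:1][CH:6]=[CH2:3]>>CCO[C@@H:5]([CH2:3][CH:6]=[O:1])[CH:8]=[CH2:9]`. C3-C5 forms and O1-C9 breaks. C6-O1 rises to a double bond, C9-C8 rises to a double bond, C3-C6 drops to a single bond and C8-C5 drops to a single bond. So C6 is an aldehyde carbon in the product, and C5 is a stereocentre bearing the ethoxy group, a vinyl group and the chain through C3.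

Both paths change these same bonds, and they go by different names. The reacting atoms form a ring of six atoms at the transition state, a chair on one path and a boat on the other. The chair path leads to `[CH2:9]=[CH:8][C@H:5]([CH2:3][CH:6]=[O:1])OCC` and the boat path to `[CH2:9]=[CH:8][C@@H:5]([CH2:3][CH:6]=[O:1])OCC`, which are mirror images; the configuration drawn at C5 is arbitrary, since the reactant is achiral and each path gives both enantiomers.

The forecaster reasoned that the six ring atoms of a chair would stagger cleanly. It reasoned that a boat would force the ends of the forming and breaking bonds to eclipse, and that overlap in the new bond would be less favourable. The forecaster judged that the single ethoxy group on C5 would not reverse this preference. The forecaster expected that the chair path would have the lower barrier, and it judged that the gap would be clear.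

Barriers are counted from the reactant at its lowest located minimum; unless something else is named they are given in electronic energy, in the gas phase, at ωB97M-V/def2-TZVP//B3LYP-D3(BJ)/def2-SVP. As to the order of the two barriers, the blind forecast that the chair path would have the lower barrier holds: the barrier in electronic energy above the reactant at its lowest located minimum at ωB97M-V/def2-TZVP//B3LYP-D3(BJ)/def2-SVP in the gas phase on the chair path, 33.5 kcal/mol, is lower than that on the boat path, 36.4 kcal/mol. The blind forecast of 5.0 kcal/mol for the gap by which the chair path would lie below the other, both barriers taken in electronic energy above the reactant at its lowest located minimum at ωB97M-V/def2-TZVP//B3LYP-D3(BJ)/def2-SVP in the gas phase, came out 2.1 kcal/mol too large.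

In the calculation, the barrier in electronic energy above the reactant at its lowest located minimum at ωB97M-V/def2-TZVP//B3LYP-D3(BJ)/def2-SVP in the gas phase of the boat path lies 2.9 kcal/mol above that of the chair path. The chair path is favoured over the boat path, of the paths computed.

The two transition states come next, and the question is how far each bond has travelled on the way there. Bond orders are Wiberg bond orders in the IAO basis, at B3LYP-D3(BJ)/def2-SVP. As to position on the path, the transition state is central in both paths. On the chair path, O1-C9 is further along than C3-C5 at the chair transition state. Turning to the boat path, O1-C9 is further along than C3-C5 at the boat transition state.

The two paths are about the same in the mean share of their change in bond order that the two forming and breaking bonds have made, the share of its change in bond order that C3-C5 has made and the share of its change in bond order that O1-C9 has made, all at the transition state. A further measure is the synchronicity of the two transition states, and the synchronicity at the chair transition state, 0.63, is larger than that at the boat transition state, 0.56.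

For the two products, the reaction energy in electronic energy between the separate, relaxed molecules of the two sides at ωB97M-V/def2-TZVP//B3LYP-D3(BJ)/def2-SVP in the gas phase on the chair path, -12.7 kcal/mol, and that on the boat path, -12.7 kcal/mol, are about the same.

A last question is how the two barriers stand at the level used for the geometries. The barrier in electronic energy above the reactant at its lowest located minimum at B3LYP-D3(BJ)/def2-SVP in the gas phase on the chair path, 27.7 kcal/mol, is lower than that on the boat path, 29.8 kcal/mol.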